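I start with the drawing, `C/[CH:7]=[C:9](C)/[N:3]=[C:2](/N)O`. C7 carries a methyl group and one hydrogen. C9 carries a methyl group too, and it is bonded to N3. N3 is double-bonded to C2, and C2 bears an amino group and a hydroxyl group. That gives a chain of four reacting atoms, C7, C9, N3, C2, with a double bond at each end as drawn.

Now the product, `C[CH:7]1[N:3]2[C:2](N)(O)[C:9]21C`. C2-C9 forms. C7-N3 forms. C9-C7 drops to a single bond. C2-N3 drops to a single bond. The bond between C9 and N3 stays, and in the product it is shared by two three-membered rings. One ring holds C7, C9 and N3. The other holds C2, N3 and C9.

What would one say without any number? The forecaster reasoned that both double bonds are spent to build two small fused rings, and it reasoned that the orbital phases of the chain do not suit both new bonds at once. The barrier should therefore be high, it thought. The forecaster expected the lone pair on N3 and the short distance between carbon and nitrogen to let C7-N3 develop first. It thought that C2-C9 would trail, since C2 carries two heteroatom groups. The forecaster expected a product of high energy, with every backbone atom having to pyramidalise, so the transition state should be late. It expected a single stage without a hidden intermediate, since both bonds should have to grow jointly to gain anything.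

Now I walk the path. I fix my conventions before any number: unless something else is named, an energy here is an electronic energy at B3LYP-D3(BJ)/def2-SVP in the gas phase, and a barrier is counted from the minimum at the reactant end of the path. Also, the bond orders are of Wiberg's kind, in the IAO basis.

I look at the two open contacts near the start of the stretch. In the calculation, 25% into the stretch of the path in which the bonds change, the electronic energy at B3LYP-D3(BJ)/def2-SVP in the gas phase stands at 54.7 kcal/mol above the minimum at the reactant end of the path; C2-C9 is 1.98 Å long (bond order 0.18), C7-N3 is 2.35 Å long (0.14).

Where is the top? I commit to asking that next. For the summit the calculation finds a 73.1 kcal/mol barrier in electronic energy above the minimum at the reactant end of the path at B3LYP-D3(BJ)/def2-SVP in the gas phase. A single point on the same geometry gives a 70.5 kcal/mol barrier in electronic energy above the minimum at the reactant end of the path at ωB97M-V/def2-TZVP//B3LYP-D3(BJ)/def2-SVP in the gas phase. On the height, the blind forecast of 58.0 kcal/mol for the barrier in electronic energy above the minimum at the reactant end of the path at B3LYP-D3(BJ)/def2-SVP in the gas phase was 15.1 kcal/mol too low.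

And the place of the summit on the stretch? The transition state lies at 57% of the stretch of the path in which the bonds change. As to its position, the blind forecast that the transition state would be late does not hold: judged by how far the bond changes have come, the transition state is central.

Which of the two contacts carries the change at the top? C2-C9 is further along than C7-N3 at the transition state. I check the midpoints of both bonds. C2-C9 reaches half of its change at 44% of the stretch of the path in which the bonds change. C7-N3 reaches half of its change at 63% of that stretch. Regarding the sequence, the blind forecast that C7-N3 would change before C2-C9 along the path does not hold: along the path C2-C9 changes before C7-N3.

I move past the summit and look at the same two contacts again, on the product side. There, 74% into the stretch of the path in which the bonds change, the electronic energy at B3LYP-D3(BJ)/def2-SVP in the gas phase stands at 69.4 kcal/mol above the minimum at the reactant end of the path; C2-C9 is 1.50 Å long (bond order 0.88), C7-N3 is 2.06 Å long (0.64).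

One question is left: does the path pause anywhere between its ends? The blind forecast that the path would run in one stage holds: the path has a single stage.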